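In the nitrone `C/[CH:1]=[N+:4](/C)[O-:6]`, C1 carries a methyl group and a hydrogen and is doubly bonded to N4. N4 bears the formal positive charge, a methyl group and O6, the oxygen with the formal negative charge. As drawn, the two methyl groups stand on opposite sides of the C1-N4 double bond. In the alkene `C[C:8]([N+](=O)[O-])=[CH2:3]`, C8 carries a methyl group and a nitro group, the nitro nitrogen being bonded directly to C8, while C3 is a methylene end with two hydrogens. The step as drawn is `C/[CH:1]=[N+:4](/C)[O-:6].C[C:8]([N+](=O)[O-])=[CH2:3]>>C[C@@H:1]1[N:4](C)[O:6][C@@:8](C)([N+](=O)[O-])[CH2:3]1`. As drawn, from left to right, this step is a 1,3-dipolar cycloaddition of a nitrone to an alkene. Two bonds form: C1-C3 joins the nitrone carbon to the methylene end of the alkene, and O6-C8 joins the nitrone oxygen to the alkene carbon that holds the nitro group. C1-N4 drops to a single bond, and C3-C8 drops to a single bond. The formal charges on N4 and O6 are absent from the drawn product, whereas the nitro group and the methyl groups keep their bonds as drawn. At the saddle point, the reacting atoms C1, C3, C8, O6 and N4 form a ring of five atoms, and the transition state is endo. The product contains a new saturated five-membered ring made of three carbons, one nitrogen and one oxygen. In it, C1 bears a methyl group and a hydrogen, C3 two hydrogens, C8 a methyl group and a nitro group, and N4 a methyl group. C1 and C8 are stereocentres, each drawn with a defined configuration. Electronic energies in the gas phase, barriers from the complex of the two partners; both levels on geometries from B3LYP-D3(BJ)/def2-SVP. Counted from the separated molecules this step's barrier at B3LYP-D3(BJ)/def2-SVP is 1.8 kcal/mol: the two first bind to a complex 10.3 kcal/mol below them, and it is from that complex that the climb to the saddle point starts; so the barriers here count from it. The depth of the complex is no sharp number here: in a double-zeta basis close partners borrow each other's basis functions, and that lowers both the complex and the transition state by a few kcal/mol against the separated molecules. Between B3LYP-D3(BJ)/def2-SVP and B3LYP-D3(BJ)/def2-TZVP this step's barrier moves by +3.2 kcal/mol: from 12.1 kcal/mol to 15.3 kcal/mol. Over 386 steps of the class, computed alike, that change has a median of +2.5 kcal/mol; its middle eight tenths run from +1.7 kcal/mol to +3.1 kcal/mol: this step lies over the upper end of that span. What to allow for on a next step of this class computed alike: 0.8 kcal/mol around the barrier at B3LYP-D3(BJ)/def2-SVP with the class's median added, as in eight of ten or more of these steps. This step's own sum, 14.6 kcal/mol, misses its barrier at B3LYP-D3(BJ)/def2-TZVP by 0.7 kcal/mol: within the allowance; the allowance is the longer of the span's two sides, so a step beyond the span's nearer end can still lie within the allowance; taken as it is, the barrier at B3LYP-D3(BJ)/def2-SVP misses that at B3LYP-D3(BJ)/def2-TZVP by 3.2 kcal/mol; this step is one of the 386 steps counted.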